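How far along its path does the saddle point of this ring closure lie, and how does that compare with other steps of its kind?

Begin at the reactant end of the path, before any bond has started to change. Here is the step, with its reacting atoms labelled: `Brc1cc[c:6]([N:7]=[N+:2]=[N-:9])[n:5]c1>>Brc1cc[c:6]2[n:7][n:2][n:9][n:5]2c1`. The step drawn here, read from left to right, is an azide-tetrazole ring closure.

On the left stands `[N-:9]=[N+:2]=[N:7][c:6]1ccc(Br)c[n:5]1`, a pyridine ring that bears two substituents, an azide chain and a bromine atom. The ring nitrogen is N5, and its neighbour C6 is the ring carbon that bears the azide chain. Read outward from C6, the chain runs N7, N2, N9. N7 is attached to C6, N2 stands in the middle with a formal positive charge, and N9 is the terminal atom, with a formal negative charge and bonded to N2 alone. The chain is drawn with a double bond on each side of N2. In the ring, N5 has two neighbours, C6 and a carbon that carries hydrogen.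

The bromine atom sits on neither N5 nor C6. Its carbon lies three ring bonds from C6 and two ring bonds from N5, with that hydrogen-bearing carbon between it and N5.

On the right stands `Brc1ccc2nnnn2c1`. It has two rings sharing one edge, the six-membered ring of the pyridine and a new five-membered ring. The formal charges of the azide chain are gone from the drawing, and the bromine atom stays on its carbon.

What has to happen between these two structures? The terminal atom N9 has to reach the ring nitrogen. N5-N9 forms, and this new bond closes the ring that runs C6, N7, N2, N9, N5 and back to C6. It is the one new bond of the step, and as drawn no bond breaks. C6-N7, single in the reactant, gains double-bond character. N5 goes from two neighbours to three: C6, its hydrogen-bearing carbon and N9.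

The path was followed from the saddle point down to both ends, and the question is where on it the saddle point stands.

How far a bond has come means the share that it has made of its change in Wiberg bond order between the path's two ends; energies are electronic, at B3LYP-D3(BJ)/def2-SVP, in the gas phase, counted from the minimum at the reactant end of the path. 21.5 kcal/mol up to the saddle point, +3.2 kcal/mol from end to end of the path. At the saddle point N5-N9 measures 1.96 Å (bond order 0.46). At the saddle point the forming bond has come 38% of its way; its class, 382 steps computed alike, has a median of 36%, with eight of ten from 23% to 39%: this step lies at the upper edge of that span, within a point of its end. These steps split at their median reaction energy, +0.9 kcal/mol: the half with the lower reaction energies has its saddle points at a median of 25%, the other half at 38%: in this class the bonds have come less far at the saddle points of the steps with the lower reaction energies; this step is of the half with the higher reaction energies. Three classes, computed alike and ordered by their median reaction energies, each with that median and, behind it, the median of how far the bonds have come at its saddle points: an intramolecular Diels-Alder reaction, 166 steps: -36.3 kcal/mol, 35%; a six-electron ring closure of a dienylketene to a cyclohexa-2,4-dienone, 94 steps: -28.2 kcal/mol, 28%; this step's class, 382 steps: +0.9 kcal/mol, 36%. Within 13 points of the median of this step's class: there lie eight of ten or more of its steps, and so much a next step of the class has to allow for; less far the lower that next step's reaction energy. This step's reaction energy is better taken from ωB97M-V/def2-TZVP, which on the same geometries gives -2.6 kcal/mol. In electronic energy the step is therefore downhill, not uphill. At ωB97M-V/def2-TZVP the median reaction energy for this step's class would be about -5 kcal/mol in place of +0.9 kcal/mol, so over half of the steps counted for it are downhill, not uphill.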